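`O=c1o[cH:8][cH:3][cH:9][cH:4]1.C1CC1[CH:2]=[CH2:7]>>O=C1O[C@@H:8]2[CH:3]=[CH:9][C@H:4]1[C@@H:2](C1CC1)[CH2:7]2`

`O=c1o[cH:8][cH:3][cH:9][cH:4]1.Clc1cccc([CH:2]=[CH2:7])c1>>O=C1O[C@@H:8]2[CH:3]=[CH:9][C@H:4]1[C@@H:2](c1cccc(Cl)c1)[CH2:7]2`

Read from left to right, both reactions drawn here are of one class: each is a Diels-Alder reaction of a 2-pyrone with an alkene.

The single change between the two structures lies on the alkene: the cyclopropyl member carries a cyclopropyl group at the position where the 3-chlorophenyl member carries a 3-chlorophenyl group. In both members this group stands directly on C2, an atom that gains a bond in the reaction; C7, the other alkene carbon, is an unsubstituted methylene end. In the 3-chlorophenyl member, the chlorine stands meta to the ring carbon bonded to C2. The partner of each alkene is the same pyrone, a six-membered ring of five carbons and one oxygen, with a carbonyl group next to the ring oxygen. Going round from the carbonyl carbon, the ring runs through C4, C9, C3 and C8, and C8 is bonded to the ring oxygen. As drawn, C4-C9 and C3-C8 are the double bonds of the pyrone. Two bonds form, C4-C2 and C8-C7, and none breaks. C2-C7 drops to a single bond, as do C4-C9 and C3-C8, while C9-C3 rises to a double bond. Each product is a bridged bicyclic lactone. The carbonyl carbon and the ring oxygen form the bridge between C4 and C8, and C9-C3 is the one carbon-carbon double bond outside the substituent.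

The geometries come from the gas phase for both media; the two barriers have the same kind of zero: the separated molecules; the numbers compared are electronic energies at B3LYP-D3(BJ)/def2-SVP; gaps of 1.0 kcal/mol or less are left uncalled.

In the gas phase one finds a barrier of 16.4 kcal/mol for the cyclopropyl member and of 13.2 kcal/mol for the 3-chlorophenyl member; between the two lies a gap of 3.2 kcal/mol, the 3-chlorophenyl member being the lower.

For the cyclopropyl member the barrier in a conductor-like polarizable continuum model of toluene is 16.5 kcal/mol, for the 3-chlorophenyl member it is 13.3 kcal/mol; between the two lies a gap of 3.2 kcal/mol, the 3-chlorophenyl member being the lower.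

Between the gas phase and the conductor-like model of toluene the two barriers move by +0.1 kcal/mol (the cyclopropyl member) and +0.1 kcal/mol (the 3-chlorophenyl member): taken as the 3-chlorophenyl member's barrier less the cyclopropyl member's, the gap is -3.2 kcal/mol before the change and after, the same to the tenth.

Taking the counted pairs of the class together, 178 pairs of 125 reactions, a single barrier moves by a median of 0.3 kcal/mol, the gap of a pair by a median of 0.3 kcal/mol, signs left aside; eight of ten gaps stay within 0.6 kcal/mol; counted over the 128 pairs whose gap is called in the gas phase: the same order in the conductor-like model of toluene in 120, the other order in none, too close to call in 8; this pair is one of those counted.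

Where a further pair of the class comes in, the gap in the conductor-like model of toluene is estimated as the gap in the gas phase, plus or minus 0.6 kcal/mol in eight cases of ten; a barrier's own median move, 0.3 kcal/mol, does not exceed a gap's 0.3 kcal/mol; how true the continuum model is lies outside these numbers.

The gap of this pair moves by 0.0 kcal/mol, which lies within the 0.6 kcal/mol that covers eight cases of ten; and the order stands: the lower barrier is the 3-chlorophenyl member's in the gas phase and in the conductor-like model of toluene.

How often such an estimate holds was counted on some computed cases of the class; for further cases it may hold less often.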